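In the reaction `COC[C:3](=O)[O:5]/[C:7](C)=[N:8]/C>>COC[C:3](=O)[N:8](C)[C:7](C)=[O:5]`, the carbonyl carbon C3 carries a methoxymethyl group and a doubly bonded oxygen besides its single bond to O5, the carbon C7 carries a methyl group, and the nitrogen N8 carries a methyl group of its own. The step drawn here, read from left to right, is a Mumm rearrangement. The reactant is an open-chain isoimide: O5 links two carbons, C3 of a methoxyacetyl group and C7, and C7 is doubly bonded to N8. N8 has two bonds in the drawing of the reactant, a double one to C7 and a single one to its methyl carbon. The product is an open-chain imide and an isomer of the reactant. In it, N8 is bonded to three carbons: C3, C7 and its methyl carbon. O5 is now the carbonyl oxygen on C7, which with its methyl group makes up an acetyl group on N8, and C3 with its methoxymethyl group makes up a methoxyacetyl group on the same nitrogen. On the product side N8-C3 is the new bond, and O5-C3 is lost. C7-O5 rises to a double bond, and C7-N8 drops to a single bond. Electronic energies in the gas phase are used throughout; one set of geometries, optimised at B3LYP-D3(BJ)/def2-SVP, serves both levels; each reaction energy is taken between the reactant and the product, each at its lowest located minimum. This step's reaction energy reads -19.6 kcal/mol at B3LYP-D3(BJ)/def2-SVP and -16.8 kcal/mol at B3LYP-D3(BJ)/def2-TZVP; the shift is +2.8 kcal/mol. Within the class, over 147 counted steps, the median shift is +2.1 kcal/mol, with eight of ten between +1.2 kcal/mol and +2.8 kcal/mol; among those counted, this step lies at the upper end of that span. For a further step in this class, the class's rule gives that step's reaction energy at B3LYP-D3(BJ)/def2-TZVP as the one at B3LYP-D3(BJ)/def2-SVP plus 2.1 kcal/mol, with a margin of 0.9 kcal/mol, that span's farthest reach from its median; the margin is on the shift between the two levels alone, not on how accurate either level is. This step by the rule: -19.6 kcal/mol plus 2.1 kcal/mol comes to -17.5 kcal/mol; the calculation at B3LYP-D3(BJ)/def2-TZVP has -16.8 kcal/mol, 0.7 kcal/mol away, inside the margin.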